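`Clc1ccc([C:2](=[CH2:6])/[CH:5]=[CH:3]\[CH3:1])cc1`

One bond has to be made, H1-C6, and one bond has to be broken, H1-C1. The starting molecule is `Clc1ccc([C:2](=[CH2:6])/[CH:5]=[CH:3]\[CH3:1])cc1` and what comes out of the step is `Clc1ccc(/[C:2]([CH3:6])=[CH:5]/[CH:3]=[CH2:1])cc1`.

What do the drawn structures say about the carbon chain between the two ends? C1 is a methyl carbon bonded to C3. C3 is doubly bonded to C5, C5 is singly bonded to C2, and C2 carries both the chlorophenyl ring and the terminal methylene C6. In the product the roles of the two ends are exchanged. C6 is now the methyl carbon and C1 the terminal methylene.

Which bonds of the chain change with the hydrogen? C1-C3 rises to a double bond. C3-C5 drops to a single bond. C5-C2 rises to a double bond. C2-C6 drops to a single bond. The chlorophenyl ring stays on C2 and is drawn the same on both sides.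

That leaves three things open. Where on the path does the transition state lie? How do the two bonds to H1 stand against each other there? How high is the climb?

Two conventions are needed on the way. For the energies, energies are given in electronic energy at B3LYP-D3(BJ)/def2-SVP in the gas phase, unless something else is named, and a barrier is counted from the minimum at the reactant end of the path. For the electronic quantities, the charges are IAO charges and the bond orders are of Wiberg's kind, in the IAO basis.

Does the rearrangement split into separate episodes? According to the calculation, along the path the bonds change in one stage.

Where does H1 stand on the reactant side of the summit? The things to look at are its distance to C6 and its bond to C1: 26% into the stretch of the path in which the bonds change, the electronic energy at B3LYP-D3(BJ)/def2-SVP in the gas phase stands at 22.3 kcal/mol above the minimum at the reactant end of the path; H1-C6 is 1.77 Å long (bond order 0.13), H1-C1 is 1.14 Å long (0.81).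

Where is the summit itself? On the computed path the transition state comes at 49% of the stretch of the path in which the bonds change, and judged by how far the bond changes have come, the transition state is central.

How far have the two bonds to H1 come at that place? In the optimised saddle point H1-C1 and H1-C6 are about equally far along at the transition state.

The view now turns to the product side, with the same two distances in the opposite roles. What does H1 hold on to there? The computed path has this: 76% into the stretch of the path in which the bonds change, the electronic energy at B3LYP-D3(BJ)/def2-SVP in the gas phase stands at 20.6 kcal/mol above the minimum at the reactant end of the path; H1-C6 is 1.13 Å long (bond order 0.83), H1-C1 is 1.81 Å long (0.11).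

How high is the climb? The path's own summit corresponds to a barrier in electronic energy above the minimum at the reactant end of the path at B3LYP-D3(BJ)/def2-SVP in the gas phase that comes to 32.2 kcal/mol. A single-point energy on the same geometries yields a barrier in electronic energy above the minimum at the reactant end of the path at ωB97M-V/def2-TZVP//B3LYP-D3(BJ)/def2-SVP in the gas phase that comes to 36.9 kcal/mol.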